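Question: at what point of its path does the saddle point of the step `CC(C)(C)[C:8](=[CH2:9])[N-:3][N+:4]#[C:7]C>>CC(C)(C)[C:8]1=[N:3][N:4]=[C:7](C)[CH2:9]1` lie, and where does that place the step among the steps of its class?

One bond has to be made: C7-C9, the new bond that joins the two ends of a chain. No bond has to be broken outright as drawn. Three bonds already present are redrawn: N3-C8 rises to a double bond, C7-N4 drops to a double bond, and C8-C9 drops to a single bond. The bond N3-N4 is drawn single on both sides of the arrow. The reactant is `C=C([N-][N+]#CC)C(C)(C)C` and the product is `CC1=NN=C(C(C)(C)C)C1`. As drawn, from left to right, this step is a 1,5-electrocyclisation of an N-vinyl nitrile imine.

The reactant is an open chain of five atoms in a row, C9, C8, N3, N4 and C7, with a double bond between C9 and C8 and a triple bond between N4 and C7. It bears a formal negative charge on N3 and a formal positive charge on N4, so the molecule as a whole is neutral. The product carries no formal charges. It is a five-membered ring made up of C7, N4, N3, C8 and C9, with two carbon-nitrogen double bonds, C7-N4 and N3-C8, and with C9 as its one saturated ring atom. C7-C9 closes this ring.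

Two groups stand at the reacting atoms. A methyl group sits on C7, the carbon that takes up the new bond, and C7 goes from two neighbours, N4 and the methyl carbon, to three. A tert-butyl group sits on C8, the carbon next to C9, and stays there in the product. C9 is a methylene end: it carries two hydrogens and no other group on both sides of the reaction. N3 and N4 carry no substituent, and each keeps its two neighbours in the chain. No hydrogen moves and no atom leaves, so reactant and product are isomers.

Energies are electronic, at B3LYP-D3(BJ)/def2-SVP in the gas phase, counted from the minimum at the reactant end of the path; how far a bond has come means the share made of its change in Wiberg bond order between the path's two ends. 17.9 kcal/mol up to the saddle point, -40.2 kcal/mol from end to end of the path. The saddle point in numbers: C7-C9 2.39 Å (bond order 0.33). 27%: so far the forming bond has come at the saddle point; over 104 steps of the class, computed alike, the median is 26%, and the middle eight tenths run from 25% to 28%: this step lies at the upper edge of that span, within a point of its end. Halved at the median of their reaction energies, -39.9 kcal/mol, these steps show a median of 26% at the saddle points of the more downhill half and of 27% in the other half: within a point of each other: in this class the two halves do not part; this step is of the more downhill half. Its class beside two others computed alike, in the order of their median reaction energies; each gives that median and the median of how far the bonds have come at the saddle points: this step's class, 104 steps: -39.9 kcal/mol, 26%; a [3,3]-sigmatropic rearrangement of an allylic cyanate or thiocyanate to an isocyanate or isothiocyanate, 165 steps: -29.7 kcal/mol, 38%; a retro-hetero-Diels-Alder loss of sulfur dioxide from a sultine to a diene, 85 steps: +7.3 kcal/mol, 55%. In this step's class the bonds have come within 2 points of the class's median in eight of ten or more of the steps: so much to allow for on a next step of the class. With the geometries unchanged, a better level, ωB97M-V/def2-TZVP, gives this step a reaction energy of -51.4 kcal/mol. At ωB97M-V/def2-TZVP the median reaction energy for this step's class would be about -51 kcal/mol in place of -39.9 kcal/mol.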